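`CC[C:4](C)=[N+:5]=[N-:6].CC(=O)[C:8]#[CH:3]`

Two bonds have to be made in this step, C4-C8 and N6-C3, and none has to be broken. C4 is the carbon of `CC[C:4](C)=[N+:5]=[N-:6]` that bears the ethyl and the methyl group and is joined to N5; N6 is the terminal nitrogen. In `CC(=O)[C:8]#[CH:3]`, C8 carries the acetyl group and C3 carries the hydrogen. Once both contacts close, the product `CC[C@@:4]1(C)[N:5]=[N:6][CH:3]=[C:8]1C(C)=O` holds C4, N5, N6, C3 and C8 in one five-membered ring. In the drawn structures C4-N5 drops to a single bond, and C8-C3, drawn triple in the alkyne, is drawn double in the product. At the saddle point the reacting atoms form a ring of five atoms.

What a review can say about the height of this saddle point depends on the conventions used, and these come before any energy: the level is B3LYP-D3(BJ)/def2-SVP in the gas phase and the energies are given in electronic energy, unless something else is named; a barrier is counted from the separated molecules. The saddle point and the minima on both sides were optimised at that level, and each other level enters as a single point on those structures. Two questions are open. How high is the barrier at the level of the optimisation? By how much does the number differ once another level is applied to the same structures?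

For the first question, the optimisation level yields a barrier in electronic energy above the separated molecules at B3LYP-D3(BJ)/def2-SVP in the gas phase that comes to 2.4 kcal/mol. Beside it stands a reaction energy of -62.5 kcal/mol in electronic energy between the separate, relaxed molecules of the two sides at B3LYP-D3(BJ)/def2-SVP in the gas phase.

The second question is taken level by level, beginning with the nearest in name. The single point there gives a barrier in electronic energy above the separated molecules at B3LYP/def2-SVP//B3LYP-D3(BJ)/def2-SVP in the gas phase that comes to 10.7 kcal/mol. As for the difference, in electronic energy in the gas phase, the change from B3LYP-D3(BJ)/def2-SVP to B3LYP/def2-SVP//B3LYP-D3(BJ)/def2-SVP raises the barrier, counted from the separated molecules, by 8.4 kcal/mol.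

Next in the sequence is a level with another name and another basis set, for which the result is a barrier in electronic energy above the separated molecules at PBE0-D3(BJ)/def2-TZVP//B3LYP-D3(BJ)/def2-SVP in the gas phase that comes to 3.9 kcal/mol. Here, in electronic energy in the gas phase, the change from B3LYP-D3(BJ)/def2-SVP to PBE0-D3(BJ)/def2-TZVP//B3LYP-D3(BJ)/def2-SVP raises the barrier, counted from the separated molecules, by 1.5 kcal/mol. The accompanying value for the whole step is a reaction energy of -66.7 kcal/mol in electronic energy between the separate, relaxed molecules of the two sides at PBE0-D3(BJ)/def2-TZVP//B3LYP-D3(BJ)/def2-SVP in the gas phase.

Three levels remain that share one name and differ in basis set. With the basis set of the optimisation, in electronic energy in the gas phase, the change from B3LYP-D3(BJ)/def2-SVP to ωB97X-D/def2-SVP//B3LYP-D3(BJ)/def2-SVP raises the barrier, counted from the separated molecules, by 3.2 kcal/mol. With the triple-zeta set of the same family, in electronic energy in the gas phase, the change from B3LYP-D3(BJ)/def2-SVP to ωB97X-D/def2-TZVP//B3LYP-D3(BJ)/def2-SVP raises the barrier, counted from the separated molecules, by 6.0 kcal/mol. The remaining basis set leads to a barrier in electronic energy above the separated molecules at ωB97X-D/6-311+G(d,p)//B3LYP-D3(BJ)/def2-SVP in the gas phase that comes to 6.4 kcal/mol.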